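The reaction `C/[N:5]=[C:2](\c1ccc(F)cc1)[O:9][c:4]1ccccc1>>C[N:5]([C:2](c1ccc(F)cc1)=[O:9])[c:4]1ccccc1` requires one bond to be made and one to be broken: C4-N5 forms and C4-O9 breaks, and the phenyl ring, attached through its carbon C4, shifts from oxygen to nitrogen. The reactant is an uncharged molecule with an open-chain imidate group. Its carbon C2 is doubly bonded to N5 and singly bonded to O9, and O9 carries the phenyl ring at C4. The atoms O9 and N5 are both attached to C2, and the shift takes C4 between these two neighbours of one carbon. N5 bears a methyl group and no hydrogen. C2 bears an aromatic ring of its own, a phenyl ring with a fluorine para to the carbon joined to C2. The ring that shifts carries no substituent, and C4 has no hydrogen, its bonds going to O9 and to its two ring neighbours. In the same step, O9-C2 rises to a double bond and C2-N5 drops to a single bond, which gives a carbonyl group at C2. The product is a tertiary amide: O9 is now bonded to C2 alone, and N5 bears the methyl group, C2 and C4.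

We have computed 36 reactions of this reaction's class ourselves and counted them into a card (the numbers of one class's reactions, counted together); as drawn, each of them is a Chapman rearrangement; they all start from an aryl or pyridin-2-yl N-methylimidate, a phenyl acetimidate with an aryl or furyl group on nitrogen, or phenyl N-(3-methoxyphenyl)formimidate, with a second aromatic ring on the imidoyl carbon, on the ring that shifts or on nitrogen. Electronic energies throughout, at ωB97M-V/def2-TZVP//B3LYP-D3(BJ)/def2-SVP in the gas phase; barriers are measured from the minimum at the reactant end of the path. Eight of ten barriers of the card lie between 39.4 kcal/mol and 44.5 kcal/mol; the median is 41.0 kcal/mol. For a member left out, the estimate by the others' median lies 1.8 kcal/mol from its calculated barrier on the mean; it comes within two kcal/mol for 53% of the members. For this reaction, left out of the count, the card says 41.2 kcal/mol. The barrier that the calculation finds for this reaction is 40.3 kcal/mol. The range of eight in ten of the card's barriers has this one inside it. At 0.9 kcal/mol too high, the estimate's miss is smaller than the card's mean error of 1.8 kcal/mol. At the saddle point, C4-N5: between 1.81 Å and 1.89 Å in eight of ten of the card's reactions, 1.84 Å by the card's estimate, 1.82 Å in the calculation; C4-O9: between 1.69 Å and 1.79 Å in eight of ten of the card's reactions, 1.71 Å by the card's estimate, 1.69 Å in the calculation.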